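Before trusting any picture of this rearrangement, it is worth asking what the drawing alone commits us to. The reactant is `C[C:2](=O)[C@H:1](O)/[CH:8]=[CH:4]\C`. C1 is a stereocentre that carries a hydroxyl group and a hydrogen. It is bonded on one side to the carbonyl carbon C2 of an acetyl group and on the other to the alkene carbon C8. C8 is doubly bonded to C4, and C4 bears a methyl group. The product is `C[C:2](=O)[C@@H:4](C)/[CH:8]=[CH:1]\O`. Here the acetyl group stands on C4, which has become the stereocentre with the methyl group, and the hydroxyl group on C1 now sits on an alkene carbon.

The bookkeeping can be read from these two drawings. C1-C2 breaks. C2-C4 forms. C1-C8 rises to a double bond. C8-C4 drops to a single bond. The acetyl carbon thus moves from one end of a three-carbon unit to the other, and the reacting atoms C1, C2, C4 and C8 form a ring of four atoms at the transition state.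

That much is drawing. What has to be known beyond it? Where do C2 and its two partners stand at the points along the way? Does the path hold a resting place between the two ends? Where on it does the transition state lie, and how high is it?

Two conventions come ahead of any number. On bonding: by bond order is meant the Wiberg bond order in the IAO basis, by charge the IAO charge. On energies: the level is B3LYP-D3(BJ)/def2-SVP in the gas phase and the energies are given in electronic energy, unless something else is named; a barrier is counted from the minimum at the reactant end of the path.

The place to begin is the reactant end, and the thing to look at there is C2 between its old partner C1 and its new partner C4. The calculation finds that at 3% of the stretch of the path in which the bonds change the electronic energy at B3LYP-D3(BJ)/def2-SVP in the gas phase is 19.7 kcal/mol above the minimum at the reactant end of the path, with C2-C4 at 2.57 Å (bond order 0.07), C1-C2 at 1.60 Å (0.88).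

Is there an intermediate further on? As for the form of the profile, the path has a single stage.

Where, then, is the top? In the computed path, the transition state lies at 50% of the stretch of the path in which the bonds change. A position on the path is one measure, and the state of the bonds is another: judged by how far the bond changes have come, the transition state is central. Which of the two bonds to C2 has come further there? On that count, at the transition state, C1-C2 is further along than C2-C4.

Beyond the top, the same two distances from C2 are the ones to check again, now on the product side. There, at 77% of the stretch of the path in which the bonds change the electronic energy at B3LYP-D3(BJ)/def2-SVP in the gas phase is 39.3 kcal/mol above the minimum at the reactant end of the path, with C2-C4 at 1.81 Å (bond order 0.72), C1-C2 at 2.30 Å (0.17).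

What remains is the height. The path's own level yields a barrier in electronic energy above the minimum at the reactant end of the path at B3LYP-D3(BJ)/def2-SVP in the gas phase that comes to 55.5 kcal/mol. How does a second level, applied to the same geometries, put it? It returns a barrier in electronic energy above the minimum at the reactant end of the path at ωB97M-V/def2-TZVP//B3LYP-D3(BJ)/def2-SVP in the gas phase that comes to 60.1 kcal/mol.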